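The first thought on seeing `CC(=O)OC[C:4](=O)[C:9]1(C)[CH:3]=[CH:1][CH:8]=[CH:7]1>>CC(=O)OC[C:4](=O)[C@@H:3]1[C:9](C)=[CH:7][CH:8]=[CH:1]1` would be of one acyl group stepping across one edge of a ring. As drawn, from left to right, this step is a [1,5]-sigmatropic shift of an acyl group around a cyclopentadiene ring.

I read the drawing now. The ring has five carbons. Going round, they are C9, C3, C1, C8 and C7. C9 is quaternary and bears a methyl group and the carbonyl carbon C4. C4 also bears a methylene that carries the ester group. C4-C9 breaks and C4-C3 forms. Inside the ring, C3-C1 and C8-C7 drop to single bonds. C9-C7 and C1-C8 rise to double bonds. The methyl group stays on C9, so C9 ends up as an alkene carbon. I commit to that reading.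

Now the forecast. The forecaster reasoned that an acyl group should migrate readily because its carbonyl can lend its pi system to the migrating carbon. It reasoned that the methyl group would be more comfortable on an alkene carbon, so the product should lie below the reactant. The forecaster expected a barrier under what a methyl shift would need. The forecaster pictured C4 over the ring edge between C9 and C3 in a nearly symmetric bridge. It expected C4-C3 to be a little longer than C4-C9 because the new bond would not need to be fully made at the saddle point. It expected both distances to stretch past a normal single bond and to stay short of separation. The forecaster reasoned that making and breaking would be about equally advanced, so the transition state should be central.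

I turn to the calculation. Energies are given in enthalpy at B3LYP-D3(BJ)/def2-TZVP//B3LYP-D3(BJ)/def2-SVP in the gas phase and a barrier is counted from the reactant at its lowest located minimum, unless something else is named. How high is the climb? The calculation gives a barrier of 20.5 kcal/mol above the reactant at its lowest located minimum, in enthalpy at B3LYP-D3(BJ)/def2-TZVP//B3LYP-D3(BJ)/def2-SVP in the gas phase. The blind forecast of 24.0 kcal/mol for the barrier in enthalpy above the reactant at its lowest located minimum at B3LYP-D3(BJ)/def2-TZVP//B3LYP-D3(BJ)/def2-SVP in the gas phase came out 3.5 kcal/mol too high. Next comes a -3.9 kcal/mol reaction energy between the reactant and the product, each at its lowest located minimum, in enthalpy at B3LYP-D3(BJ)/def2-TZVP//B3LYP-D3(BJ)/def2-SVP in the gas phase.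

Now the geometry of the saddle point. The optimised structure has a single imaginary frequency of 540i cm-1. On the forming side I find a C4-C3 distance of 1.53 Å at the product end of the path and a C4-C3 distance of 1.87 Å at the transition state. The forecast of 2.20 Å for C4-C3 came out 0.33 Å too long. On the breaking side I find a C4-C9 distance of 1.55 Å at the reactant end of the path and a C4-C9 distance of 1.85 Å at the transition state. The forecast of 2.10 Å for C4-C9 came out 0.25 Å too long. Set side by side, C4-C3 at the transition state, 1.87 Å, and C4-C9, 1.85 Å, are about the same.

I need one convention for the next questions. By bond order is meant the Wiberg bond order in the IAO basis, by charge the IAO charge, at B3LYP-D3(BJ)/def2-SVP. How far has each bond come? The two bonds at the migrating carbon show a bond order of 0.45 for C4-C3 at the transition state and a bond order of 0.47 for C4-C9. C4-C3 has covered 47% of the way to its product bond order, and C4-C9 has covered 50% of the way to its product bond order. The two forming and breaking bonds have made 49% of their change in bond order on average. I also note a synchronicity of 0.97 at the transition state.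

The ring comes next. For the two ring bonds drawn double in the product, I find a bond order of 1.28 for C9-C7 at the transition state and a bond order of 1.41 for C1-C8. For the two drawn double in the reactant, I find a bond order of 1.33 for C3-C1 and a bond order of 1.46 for C8-C7.

What does the motion over the saddle point look like? Of the stretching of the two forming and breaking bonds in the imaginary mode, C4-C3 makes up 48%. Along the path C4-C9 and C4-C3 change together, and along the path the bonds change in one stage.

Then the charges. For the migrating carbon I compare a charge of 0.38 e on C4 at the reactant end of the path with a charge of 0.37 e on C4 at the transition state. For the carbon it leaves I compare a charge of -0.02 e on C9 at the reactant end of the path with a charge of 0.02 e on C9 at the transition state.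

One question remains, the character of the saddle point. The blind forecast that the transition state would be central holds: this is a central transition state.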